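How high is the barrier to turning one aromatic ring against another, and how do the barriers rank across a set of unrelated frameworks? A neural network potential named OrbMol v2 provided both geometries and energies. The answer begins with the drawings, read atom by atom, and the first task at each is to find the bond that carries the motion and to list what stands on either side of it.

Take molecule A, `O=C(O)COc1cc[c:4]2c(o[n:6][c:1]2-[c:5]2[cH:2]ccc[c:3]2[CH3:7])c1Cl`. Here C5-C1 joins a benzene ring to the five-membered ring of a fused pair, and that five-membered ring holds N6 bonded to a ring oxygen. The fused benzene ring carries a chlorine atom and, through an ether oxygen, an acetic acid chain, both on the outer edge of the pair. Of the four atoms beside the axis of molecule A, C4 belongs to a fused ring, N6 is bare, C3 bears a methyl group and C2 bears a hydrogen. At the top of the barrier C3 of molecule A faces N6 and C2 faces C4. The angle between the two ring planes of molecule A reads 0° at the top of the barrier, against about 45° in the starting form and about 45° in the final form.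

Next comes molecule B, `N#Cc1c(-c2ccccc2)[n:12][c:14](-[c:10]2[cH:9]ccc3c(Br)cc[cH:8][c:11]32)[n:13](CC(=O)O)c1=O`. Its C10-C14 bond ties a naphthalene carrying a bromine atom to a six-membered ring in which C14 sits between N12 and N13. That ring also holds a carbonyl group, a nitrile group and a phenyl group. Next to the axis of molecule B, C11 belongs to a fused ring, C9 bears a hydrogen, N13 bears a methylene carbon and N12 is bare. Going through the plane brings C11 of molecule B past N12 and C9 past N13. At the top of the barrier the angle between the two ring planes of molecule B comes to 3°; it is about 85° in the starting form and about 80° in the final form.

Last stands molecule C, `Nc1ncnc2n([C@@H]3O[C@H](CO)[C@@H](O)[C@H]3O)[n:15][c:20](-[c:18]3[cH:17]cc(Cl)c[c:21]3[CH3:16])[c:19]12`. In this one C18-C20 links a benzene ring carrying a chlorine atom to the five-membered ring of a fused pair, where C20 is bonded to N15 and to C19. The six-membered ring of that pair holds ring nitrogens and an amino group, and a five-membered sugar ring with its hydroxyl groups sits on the nitrogen bonded to N15. Next to the axis of molecule C, C19 belongs to a fused ring, N15 is bare, C21 bears a methyl group and C17 bears a hydrogen. At the top of the barrier C21 of molecule C faces N15 and C17 faces C19. The twist about C18-C20 of molecule C reads 17° at the top of the barrier, against about 55° in the starting form and about 55° in the final form.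

Each shows the passage of two joined aromatic rings through a common plane. The contacts at that point name the atoms that meet. On the edge where C3 of molecule A faces N6, the closest contact at the top of the barrier is H7···N6 at 2.51 Å. Where C11 of molecule B passes N12, the nearest approach is H8···N12 at 2.06 Å. The potential was built to copy ωB97M-V/def2-TZVPD. At the top of the barrier, where C21 of molecule C meets N15, H16···N15 is down to 2.49 Å. With the geometries read, the energies follow.

Barriers count from the starting minimum, in gas-phase electronic energy. The calculation finds a climb of 3.2 kcal/mol to the saddle point for molecule A. A single starting conformer stands behind each barrier. Alongside it stand a 19.3 kcal/mol barrier for molecule B and a barrier of 11.5 kcal/mol for molecule C. A single transition state was located in each molecule, and others may exist. The end minus the start of molecule A is 0.0 kcal/mol, too little to call one the lower. The end minus the start of molecule B comes to 0.4 kcal/mol, and the two count as level. From the lowest barrier to the highest the order is molecule A, molecule C, molecule B. End minus start of molecule C is 0.2 kcal/mol, too little to call one the lower. These are different molecules, so a gap in barrier need not come from the axis alone.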